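`C=C([N:9]=C)[C:5](CO)=[CH2:6]`

The bonds to work on are C6-N9 and C5-C6, in this reaction: `C=C([N:9]=C)[C:5](CO)=[CH2:6]>>C=C1[N+:9](=C)[CH2:6][C-:5]1CO`. Sorted by what happens to the bonds, this step stands with steps that start from one molecule, from a public data set, recomputed alike, in which likewise a carbon-nitrogen bond forms and a carbon-carbon double bond becomes a single bond. The sorting looks at the changing bonds and at which of them share an atom, at nothing beyond in the molecule; the members hold up to 10 non-hydrogen atoms. The reactant is one open chain with three double bonds and no ring. At its middle stands a branch carbon with three neighbours: a methylene end on a double bond, N9 and C5. N9 is an imine nitrogen, with a double bond to a methylene end of its own and a single bond to the branch carbon. C5 bears a hydroxymethyl group, has a single bond to the branch carbon and has a double bond to C6. The hydroxymethyl group is a methylene carbon carrying a hydroxyl group, so its oxygen stands two bonds from C5. C6 is a methylene end with two hydrogens. Along the chain, the path from C6 to N9 runs through C5 and the branch carbon. In the step, C6-N9 forms and C5-C6 drops to a single bond. In the product the new bond closes a four-membered ring of N9, C6, C5 and the branch carbon. In that ring N9 bears a formal positive charge, C5 bears a formal negative charge, and C6 is a methylene carbon with a single bond to each of its ring neighbours. Both barriers are electronic energies in the gas phase, counted from the minimum at the reactant end of the path, on geometries from B3LYP-D3(BJ)/def2-SVP. +4.8 kcal/mol: by so much this step's barrier moves from B3LYP-D3(BJ)/def2-SVP, 59.9 kcal/mol, to ωB97M-V/def2-TZVP, 64.7 kcal/mol. Its class, 96 steps computed alike, has a median of -0.5 kcal/mol for that change, with eight of ten from -3.4 kcal/mol to +2.8 kcal/mol: this step lies over the upper end of that span. A small median move, -0.5 kcal/mol: the allowance is what to mind; take the barrier at B3LYP-D3(BJ)/def2-SVP of a next step computed alike and add the median of its class; the barrier at ωB97M-V/def2-TZVP should lie within 3.3 kcal/mol of that: it held in eight of ten or more of these steps. Left as it stands, this step's 59.9 kcal/mol at B3LYP-D3(BJ)/def2-SVP lies 4.8 kcal/mol from its barrier at ωB97M-V/def2-TZVP; with the median added the sum reads 59.4 kcal/mol and misses by 5.3 kcal/mol: outside the allowance; for this one step adding the median widens the miss. This step belongs to the 96 steps counted.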